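The forecaster pictured a concerted double hydrogen transfer on seeing the two structures. Partner A is `C[CH:1](N)[CH:9](N)O`, which bears C1, H9, H1 and C9, and partner B is `[CH2:7]=[O:2]`, which bears O2 and C7. C9 bears an amino group and a hydroxyl group, and C1 bears an amino group and a methyl group. As drawn, H9-C9 and H1-C1 break, C7-H9 and O2-H1 form, C9-C1 rises to a double bond and C7-O2 drops to a single bond. The reacting atoms O2, C7, H9, C9, C1 and H1 form a ring of six atoms at the transition state. Partner A thereby gives up one hydrogen from each of two adjacent carbons, and partner B takes one on each end of its carbon-oxygen double bond.

The forecaster reasoned that H9 should depart with hydride character toward the carbonyl carbon C7. The amino and hydroxyl groups on C9 were thought to stabilise a developing positive charge there, and the forecaster expected these donors to lower the barrier against an unsubstituted hydrocarbon. H1 should move with protic character toward the basic oxygen O2, and the amino group on C1 should help with the incipient negative charge. The forecaster argued that two carbon-hydrogen bonds and the carbonyl pi bond would still have to break. The forecaster reasoned that both hydrogens would have to be in transit at once, and that such a transfer should carry an intrinsic cost that the donors could not remove. The forecaster expected the resulting alkene to be moderately stabilised by its three heteroatom substituents. The forecaster expected a reaction close to thermoneutral, and it reasoned that the transition state should be central. Both forming bonds should be stretched to a similar degree, with O2-H1 the shorter of the two distances.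

What does the optimised saddle point look like? It has a single imaginary frequency of 594i cm-1, and the path runs in one stage. Two distances frame the new bond on C7: a C7-H9 distance of 1.11 Å at the product end of the path and a C7-H9 distance of 1.22 Å at the transition state. The forecast of 1.45 Å for C7-H9 came out 0.23 Å too long. The new bond on O2 has an O2-H1 distance of 0.97 Å at the product end of the path and an O2-H1 distance of 1.52 Å at the transition state. The forecast of 1.35 Å for O2-H1 came out 0.17 Å too short. The bonds that break start from an H9-C9 distance of 1.11 Å at the reactant end of the path and an H1-C1 distance of 1.11 Å. H9-C9 at the transition state, 1.63 Å, is longer than H1-C1, 1.17 Å.

How far has each bond come? For this question, bond orders are Wiberg bond orders in the IAO basis and charges are IAO charges, at B3LYP-D3(BJ)/def2-SVP. Around H9 the structure has H9-C9 with a bond order of 0.24 at the transition state and C7-H9 with a bond order of 0.69. Around H1 it has H1-C1 with a bond order of 0.70 and O2-H1 with a bond order of 0.21. The two bonds between heavy atoms have C9-C1 with a bond order of 1.07 and C7-O2 with a bond order of 1.30. C7-H9 has made 72% of its change in bond order, and H9-C9 has made 73% of its change in bond order. O2-H1 has made 25% of its change in bond order, and H1-C1 has made 26% of its change in bond order. On average the four forming and breaking bonds stand at 49% of their change in bond order. The blind forecast that the transition state would be central holds: the saddle point is central. Along the path H1-C1 lags behind H9-C9. H9-C9 makes up 52% of the stretching of the four forming and breaking bonds in the imaginary mode, and O2-H1 makes up 25% of the stretching of the four forming and breaking bonds in the imaginary mode. C7-H9 makes up 15% of the stretching of the four forming and breaking bonds in the imaginary mode, and H1-C1 makes up 8% of the stretching of the four forming and breaking bonds in the imaginary mode.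

The energy of this arrangement comes next, and unless something else is named, an energy here is an electronic energy at M06-2X/def2-TZVP on geometries from B3LYP-D3(BJ)/def2-SVP in the gas phase, and a barrier is counted from the complex of the two partners. Bending each partner into its saddle-point shape has a price: the electronic distortion energy of partner A at B3LYP-D3(BJ)/def2-SVP in the gas phase, 61.3 kcal/mol, is larger than that of partner B, 20.4 kcal/mol. Against this price stands an electronic interaction energy of -48.6 kcal/mol between the two distorted partners at the transition state at B3LYP-D3(BJ)/def2-SVP in the gas phase. On the orbital side, the gap from the HOMO of partner B to the LUMO of partner A at B3LYP-D3(BJ)/def2-SVP, 8.6 eV, is larger than the gap from the HOMO of partner A to the LUMO of partner B at B3LYP-D3(BJ)/def2-SVP, 5.1 eV. The two ends of the path are separated by a -1.9 kcal/mol reaction energy in electronic energy between the minima at the two ends of the path at M06-2X/def2-TZVP//B3LYP-D3(BJ)/def2-SVP in the gas phase. How high is the barrier? On the geometries optimised at B3LYP-D3(BJ)/def2-SVP, the saddle point's and those of the minima on both sides, the barrier in electronic energy above the complex of the two partners in the gas phase comes to 37.0 kcal/mol at B3LYP-D3(BJ)/def2-SVP, 46.8 kcal/mol at ωB97M-V/def2-TZVP and 47.2 kcal/mol at M06-2X/def2-TZVP. The blind forecast of 38.0 kcal/mol for the barrier in electronic energy above the complex of the two partners at M06-2X/def2-TZVP//B3LYP-D3(BJ)/def2-SVP in the gas phase came out 9.2 kcal/mol too low.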